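Ring first: at the saddle point of `[N-:1]=[N+:4]=[O:2].C[C:5](C1OCCO1)=[CH2:3]>>C[C@:5]1(C2OCCO2)[N:1]=[N:4][O:2][CH2:3]1`, the reacting atoms N1, N4, O2, C3 and C5 form a ring of five atoms. Left side: `[N-:1]=[N+:4]=[O:2]` is a chain of three atoms, with N1 at one end, O2 at the other and N4 in the middle. In `[CH2:3]=[C:5](C)C1OCCO1`, C3-C5 is the carbon-carbon double bond; C3 is the methylene end, and C5 carries a methyl group and a ring with two oxygens. Two bonds form: O2-C3 and N1-C5. C3-C5 drops to a single bond, and so does O2-N4. On the right, `C[C@@:5]1(C2OCCO2)[CH2:3][O:2][N:4]=[N:1]1` has a five-membered ring of C5, N1, N4, O2 and C3. The step drawn here, read from left to right, is a 1,3-dipolar cycloaddition of nitrous oxide to an alkene.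

Note to self on the structures: the saddle point and the minima on both sides were optimised at B3LYP-D3(BJ)/def2-SVP, and every other level here is a single point on those structures. How high does the saddle point lie above the separated molecules? How far does that number differ from one level to the next? And the reaction energy?

Unless something else is named, barriers are counted from the separated molecules and given in electronic energy, in the gas phase, at B3LYP-D3(BJ)/def2-SVP. Starting from the level of the optimisation, the calculation gives a barrier that comes to 23.6 kcal/mol in electronic energy above the separated molecules at B3LYP-D3(BJ)/def2-SVP in the gas phase. The step itself comes with a -9.7 kcal/mol reaction energy in electronic energy between the separate, relaxed molecules of the two sides at B3LYP-D3(BJ)/def2-SVP in the gas phase.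

Now the dispersion term. A single point with that term left out gives a barrier that comes to 28.5 kcal/mol in electronic energy above the separated molecules at B3LYP/def2-SVP//B3LYP-D3(BJ)/def2-SVP in the gas phase. At B3LYP-D3(BJ)/def2-SVP, in electronic energy, the D3(BJ) dispersion term lowers the barrier, counted from the separated molecules, by 4.9 kcal/mol. That same single point carries a -4.7 kcal/mol reaction energy in electronic energy between the separate, relaxed molecules of the two sides at B3LYP/def2-SVP//B3LYP-D3(BJ)/def2-SVP in the gas phase.

Next the basis set, with the dispersion term kept in. The first alternative gives a barrier that comes to 22.1 kcal/mol in electronic energy above the separated molecules at B3LYP-D3(BJ)/6-31G(d)//B3LYP-D3(BJ)/def2-SVP in the gas phase. In electronic energy in the gas phase, the change from B3LYP-D3(BJ)/def2-SVP to B3LYP-D3(BJ)/6-31G(d)//B3LYP-D3(BJ)/def2-SVP lowers the barrier, counted from the separated molecules, by 1.5 kcal/mol. Its reaction energy entry is a -13.6 kcal/mol reaction energy in electronic energy between the separate, relaxed molecules of the two sides at B3LYP-D3(BJ)/6-31G(d)//B3LYP-D3(BJ)/def2-SVP in the gas phase. The second alternative gives a barrier that comes to 26.9 kcal/mol in electronic energy above the separated molecules at B3LYP-D3(BJ)/def2-TZVP//B3LYP-D3(BJ)/def2-SVP in the gas phase. In electronic energy in the gas phase, the change from B3LYP-D3(BJ)/def2-SVP to B3LYP-D3(BJ)/def2-TZVP//B3LYP-D3(BJ)/def2-SVP raises the barrier, counted from the separated molecules, by 3.3 kcal/mol. Beside it stands a -5.1 kcal/mol reaction energy in electronic energy between the separate, relaxed molecules of the two sides at B3LYP-D3(BJ)/def2-TZVP//B3LYP-D3(BJ)/def2-SVP in the gas phase.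

Then a change of functional on the basis set of the optimisation. This single point has a barrier that comes to 24.2 kcal/mol in electronic energy above the separated molecules at PBE0-D3(BJ)/def2-SVP//B3LYP-D3(BJ)/def2-SVP in the gas phase. In electronic energy in the gas phase, the change from B3LYP-D3(BJ)/def2-SVP to PBE0-D3(BJ)/def2-SVP//B3LYP-D3(BJ)/def2-SVP moves the barrier, counted from the separated molecules, by 0.6 kcal/mol: the two values count as about the same. The step here comes with a -14.6 kcal/mol reaction energy in electronic energy between the separate, relaxed molecules of the two sides at PBE0-D3(BJ)/def2-SVP//B3LYP-D3(BJ)/def2-SVP in the gas phase.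

The remaining level changes functional and basis set in one go. It gives a barrier that comes to 28.7 kcal/mol in electronic energy above the separated molecules at ωB97X-D/6-311+G(d,p)//B3LYP-D3(BJ)/def2-SVP in the gas phase. In electronic energy in the gas phase, the change from B3LYP-D3(BJ)/def2-SVP to ωB97X-D/6-311+G(d,p)//B3LYP-D3(BJ)/def2-SVP raises the barrier, counted from the separated molecules, by 5.1 kcal/mol. For the two sides of the step, the entry is a -12.5 kcal/mol reaction energy in electronic energy between the separate, relaxed molecules of the two sides at ωB97X-D/6-311+G(d,p)//B3LYP-D3(BJ)/def2-SVP in the gas phase.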